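`C=C[N:6]=[N+:8]=[N-:3].c1coc(C[C:9]#[CH:5])n1>>C=C[n:6]1[n:8][n:3][c:9](Cc2ncco2)[cH:5]1`

`C=C[N:6]=[N+:8]=[N-:3].CC(=O)OCC[C:9]#[CH:5]>>C=C[n:6]1[n:8][n:3][c:9](CCOC(C)=O)[cH:5]1`

The pair shown is made of two reactions of a single class: from left to right as drawn, a 1,3-dipolar cycloaddition of an azide to an alkyne each time.

Both the oxazol-2-yl member and the acetoxymethyl member start from the same azide, whose chain of three nitrogens runs from N6, which bears the vinyl group, through N8 to N3, and both bring a terminal alkyne, with C5 carrying the hydrogen and C9 carrying the substituent. On the left-hand side of each reaction these are two separate molecules; on the right-hand side of each stands a single molecule with a five-membered ring made up of N6, N8, N3, C9 and C5. The right-hand side has two bonds that the left-hand side lacks, N6-C5 and N3-C9, and these close the ring. No bond between atoms is gone: C5-C9, a triple bond on the left, and N8-N3 both stand as ring bonds on the right. The changed group lies further off from these atoms. On each side of the oxazol-2-yl member, C9 bears a methylene carbon, and that carbon bears the oxazol-2-yl ring, attached through its carbon between oxygen and nitrogen. In the acetoxymethyl member the same methylene carbon bears the acetoxymethyl group, so one carbon separates the changed group from C9 on both sides.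

Reactants and products keep their gas-phase structures, and the solvent model is applied to these in a single-point calculation; what is compared throughout is the electronic reaction energy at B3LYP-D3(BJ)/def2-SVP; a difference of 1.0 kcal/mol or less is too close to call; above that, the lower reaction energy is the more negative or less positive one; a reaction energy is, for both members, the difference between the separate, relaxed molecules of the two sides, left-hand side subtracted from right-hand side. In the gas phase the reaction energy of the oxazol-2-yl member is -75.6 kcal/mol and that of the acetoxymethyl member -73.3 kcal/mol; the difference comes to 2.3 kcal/mol, and the lower value belongs to the oxazol-2-yl member. For the reaction energy in a conductor-like polarizable continuum model of toluene the calculation returns -75.4 kcal/mol for the oxazol-2-yl member and -74.0 kcal/mol for the acetoxymethyl member; the two differ by 1.4 kcal/mol, with the oxazol-2-yl member the lower. On paper, the acetoxymethyl member's reaction forwards and the oxazol-2-yl member's backwards add up to an exchange, whose energy is the acetoxymethyl member's reaction energy less the oxazol-2-yl member's. Putting the conductor-like model of toluene in place of the gas phase shifts the oxazol-2-yl member's reaction energy by +0.2 kcal/mol and the acetoxymethyl member's by -0.7 kcal/mol: the difference goes from +2.3 kcal/mol to +1.4 kcal/mol, a change of 0.9 kcal/mol. For this class the count runs over 420 pairs, which draw on 327 reactions: by size, reaction energies shift by 0.6 kcal/mol in the median and differences change by 0.2 kcal/mol; eight in ten differences change by no more than 0.6 kcal/mol; of 264 pairs with a lower member in the gas phase, that member is still the lower in the conductor-like model of toluene in 237, the other one in none, and the call is too close in 27; that count includes this pair. For one more pair from the class, take the difference in the conductor-like model of toluene to be its value in the gas phase: within 0.6 kcal/mol of that value eight times out of ten; of the 264 ranked pairs the ranking survives in 237; one reaction energy alone shifts by 0.6 kcal/mol in the median, at least double the 0.2 kcal/mol of a difference; the counts compare one setting with the other and give no verdict on the continuum model. This pair's own difference changes by 0.9 kcal/mol between the two settings, outside the rule's 0.6 kcal/mol; in the gas phase as in the conductor-like model of toluene, the lower reaction energy belongs to the oxazol-2-yl member.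

How often such an estimate holds was counted on some computed cases of the class; for further cases it may hold less often.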